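Let us begin with the forecaster's first thought on seeing the two structures on our board: this pair should react with ease. Here they are, written out as the step: `O=C[C:1]#[N+:8][S-:3].CC(=O)c1ccc([C:2]#[CH:4])cc1>>CC(=O)c1ccc(-[c:2]2[c:1](C=O)[n:8][s:3][cH:4]2)cc1`.

As drawn, from left to right, this step is a 1,3-dipolar cycloaddition of a nitrile sulfide to an alkyne.

Partner A is `O=C[C:1]#[N+:8][S-:3]`, which bears C1, S3 and N8, and partner B is `[CH:4]#[C:2]c1ccc(C(C)=O)cc1`, which bears C2 and C4. Let us walk along the drawings before we reason about them. In partner A the formyl group sits on C1, C1 is triple-bonded to N8, and S3 stands at the end of the chain, with a positive formal charge drawn on N8 and a negative one on S3. In partner B a triple bond joins C2 to C4. C2 carries a benzene ring with an acetyl group in the para position, and C4 carries a hydrogen. Two bonds form, C1-C2 and S3-C4. The drawn product holds a five-membered ring bearing the formyl group and the acetylated aryl ring on neighbouring carbons.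

Now the forecaster's reasoning, step by step. The forecaster reasoned that the formyl group on C1 would withdraw electrons and lower the empty orbital of partner A. It judged that partner A would be an intrinsically reactive dipole. The forecaster expected a low barrier from these features. It reasoned that losing one alkyne pi bond while gaining the new ring should make the step strongly downhill. The forecaster concluded that so facile a step should have an early transition state with long forming bonds. The two contacts were thought to differ. Sulfur was thought to be large, soft and polarizable, able to engage C4 from a long distance. The forecaster argued that the compact contact between C1 and C2 would have to be considerably shorter before it carried much bonding.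

With that on the board, we turn to the optimised structure of the transition state. How long are the two contacts? Between the carbons we find C1-C2 measuring 2.32 Å at the transition state. The forecast of 2.25 Å for C1-C2 was 0.07 Å too short, which counts as a hit. At the sulfur end the structure has S3-C4 measuring 2.68 Å. The forecast of 2.60 Å for S3-C4 was 0.08 Å too short, which counts as a hit. For scale, the finished ring has C1-C2 measuring 1.45 Å at the product end of the path and S3-C4 measuring 1.72 Å.

How far have these bonds come? To talk about that we fix our terms: by bond order is meant the Wiberg bond order in the IAO basis, by charge the IAO charge, at B3LYP-D3(BJ)/def2-SVP. The two new contacts show a C1-C2 bond order of 0.23 at the transition state and an S3-C4 bond order of 0.24. The old multiple bonds stand at a C1-N8 bond order of 2.10 and a C2-C4 bond order of 2.56. C1-C2 has covered 19% of the way to its product bond order, and S3-C4 has covered 20% of the way to its product bond order. On average the two forming bonds stand at 20% of their change in bond order. The blind forecast that the transition state would be early holds: the transition state is early. S3-C4 and C1-C2 are about equally far along at the transition state, and the structure has a synchronicity of 0.97 at the transition state. The path runs in one stage.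

What about the electrons at this point? Partner A has given up 0.03 e of charge at the transition state, and partner B has taken up 0.03 e of charge at the transition state. At the sulfur atom we have 0.02 e on S3 at the reactant end of the path and 0.14 e on S3 at the transition state.

That leaves the energies, so we write the convention in the corner of the board: the level is ωB97M-V/def2-TZVP//B3LYP-D3(BJ)/def2-SVP in the gas phase and the energies are given in electronic energy, unless something else is named; a barrier is counted from the separated molecules. Across the whole step the calculation gives a reaction energy of -92.2 kcal/mol in electronic energy between the separate, relaxed molecules of the two sides at ωB97M-V/def2-TZVP//B3LYP-D3(BJ)/def2-SVP in the gas phase.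

What does it cost the partners to reach the saddle point? The electronic distortion energy of partner B at B3LYP-D3(BJ)/def2-SVP in the gas phase, 7.9 kcal/mol, is smaller than that of partner A, 13.4 kcal/mol. The balance of that cost against the attraction between the partners reads like this on the board: the 13.4 kcal/mol of electronic energy to distort partner A, the 7.9 kcal/mol of electronic energy to distort partner B and the electronic interaction energy of -15.4 kcal/mol between them add up to the barrier of 5.9 kcal/mol in electronic energy above the separated molecules at B3LYP-D3(BJ)/def2-SVP in the gas phase.

Last comes the height of the climb itself. The step faces a 9.8 kcal/mol barrier in electronic energy above the separated molecules at ωB97M-V/def2-TZVP//B3LYP-D3(BJ)/def2-SVP in the gas phase. The blind forecast of 11.0 kcal/mol for the barrier in electronic energy above the separated molecules at ωB97M-V/def2-TZVP//B3LYP-D3(BJ)/def2-SVP in the gas phase was 1.2 kcal/mol too high, which counts as a hit.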